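`C(C[CH:4]=[CH2:2])C/[CH:1]=[C:3](\C1CC1)[CH:6]=[CH2:5]`

I start with what sits on the reacting atoms. C3 carries a cyclopropyl group and is bonded to C1 and C6. C1 carries a chain of three methylene groups, and that chain ends at C4. C5 and C2 are bare methylene ends. I write the step down as drawn: `C(C[CH:4]=[CH2:2])C/[CH:1]=[C:3](\C1CC1)[CH:6]=[CH2:5]>>C1C[C@@H:4]2[CH2:2][CH2:5][CH:6]=[C:3](C3CC3)[C@H:1]2C1`. As drawn, from left to right, this step is an intramolecular Diels-Alder reaction. Two bonds form: C1-C4 and C5-C2. C3-C6 rises to a double bond, and C1-C3, C6-C5 and C4-C2 each drop to a single bond. The drawn product has a six-membered ring fused to a five-membered ring. I commit to that reading.

Now, what should these structures lead to? The forecaster reasoned that the short chain would hold C1 and C4 close. It concluded that C1-C4 would change first, with C5-C2 trailing. It expected a single stage with no intermediate. The forecaster expected the transition state to be central. For the height, the forecaster argued that a plain terminal alkene would be a demanding partner. It reasoned that the chain would remove much of the organizational penalty. It thought that the cyclopropyl group would enrich the diene a little. The trans arrangement should add a small cost. The forecaster judged that these factors would set the barrier.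

Now I walk the path. Energies are given in electronic energy at B3LYP-D3(BJ)/def2-SVP in the gas phase and a barrier is counted from the minimum at the reactant end of the path, unless something else is named. By bond order is meant the Wiberg bond order in the IAO basis, by charge the IAO charge.

Where does the transition state lie? The transition state lies at 45% of the stretch of the path in which the bonds change. The blind forecast that the transition state would be central does not hold: the two forming bonds have made 36% of their change in bond order at the transition state, on average: by that measure (under 40% early, over 60% late) it is early; where it lies on the way, in per cent of the stretch, is another measure.

I pick C1-C4 and C5-C2 as the bonds to watch. Once 49% of the stretch of the path in which the bonds change lies behind, the electronic energy at B3LYP-D3(BJ)/def2-SVP in the gas phase has come to 18.9 kcal/mol above the minimum at the reactant end of the path; C1-C4 measures 2.18 Å (bond order 0.41), C5-C2 measures 2.22 Å (0.44).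

Do the two forming bonds change together or one after the other? The blind forecast that C1-C4 would change before C5-C2 along the path does not hold: along the path C5-C2 and C1-C4 change together. At the transition state, C5-C2 and C1-C4 are about equally far along. C1-C4 is half changed at 55% of the stretch of the path in which the bonds change, and C5-C2 is half changed at 53% of that stretch.

How high is the climb? The calculation gives a barrier of 23.9 kcal/mol in electronic energy above the minimum at the reactant end of the path at ωB97M-V/def2-TZVP//B3LYP-D3(BJ)/def2-SVP in the gas phase. Beside it stands a barrier of 19.2 kcal/mol in electronic energy above the minimum at the reactant end of the path at B3LYP-D3(BJ)/def2-SVP in the gas phase. The blind forecast of 28.0 kcal/mol for the barrier in electronic energy above the minimum at the reactant end of the path at B3LYP-D3(BJ)/def2-SVP in the gas phase turned out 8.8 kcal/mol too high.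

How many stages does the path have? The blind forecast that the path would run in one stage holds: the path has a single stage.

I return to C1-C4 and C5-C2 once more. Once 97% of the stretch of the path in which the bonds change lies behind, the electronic energy at B3LYP-D3(BJ)/def2-SVP in the gas phase has come to 22.3 kcal/mol below the minimum at the reactant end of the path; C1-C4 measures 1.67 Å (bond order 0.91), C5-C2 measures 1.68 Å (0.95). From the point at 97% of that stretch the energy has 16.1 kcal/mol yet to fall to the minimum at the product end of the path. The calculation finds a -38.4 kcal/mol reaction energy in electronic energy between the minima at the two ends of the path at B3LYP-D3(BJ)/def2-SVP in the gas phase.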